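`C[C:1]([CH:7]=[CH2:2])=[CH2:8].COC(=O)[CH:3]=[CH2:4]`

Right, everyone, look at the bonds. Two bonds have to form, C2-C3 and C8-C4. C3-C4 drops to a single bond, and so do C2-C7 and C1-C8, while C7-C1 rises to a double bond. No pair of atoms comes apart. You can follow all of this in one member, the methyl case: `C[C:1]([CH:7]=[CH2:2])=[CH2:8].COC(=O)[CH:3]=[CH2:4]>>COC(=O)[C@H:3]1[CH2:2][CH:7]=[C:1](C)[CH2:8][CH2:4]1`. The diene `[CH2:2]=[CH:7][C:1](=[CH2:8])C` brings the chain C8, C1, C7, C2, and `[CH2:4]=[CH:3]C(=O)OC` brings C3 and C4, with the ester group on C3. The product is `COC(=O)[C@H:3]1[CH2:2][CH:7]=[C:1](C)[CH2:8][CH2:4]1`, a ring of six carbons with its double bond between C7 and C1. At the transition state of every member, the reacting atoms form a ring of six atoms.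

What changes from member to member? Only the group on C1. Compare the dienes: `[CH2:2]=[CH:7][C:1](=[CH2:8])C` carries a methyl group, `[CH2:2]=[CH:7][C:1](=[CH2:8])Cl` a chloro group, `[CH2:2]=[CH:7][C:1](=[CH2:8])C(F)(F)F` a trifluoromethyl group and `[CH2:2]=[CH:7][C:1](=[CH2:8])F` a fluoro group. Where does that place the group? Directly on a reacting atom, though neither new bond ends at C1. Its neighbours are C7 and C8, and C8 is one end of the diene. You can sort the members by the atom that joins the group to C1. In the methyl and trifluoromethyl members that atom is a carbon. In the chloro and fluoro members it is a halogen atom.

That leaves you with some open questions. How high is each barrier? What does the energy of the whole reaction do from member to member? How far have the new bonds come at the transition state, and which of the two has come further? How evenly do they change? And what charge does C8 carry?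

Take the barriers now. A word on the energies: energies are given in electronic energy at ωB97M-V/def2-TZVP//B3LYP-D3(BJ)/def2-SVP in the gas phase, unless something else is named, and a barrier is counted from the separated molecules. Begin with the pair that opens our list: the barrier in electronic energy above the separated molecules at ωB97M-V/def2-TZVP//B3LYP-D3(BJ)/def2-SVP in the gas phase for the methyl member, 16.8 kcal/mol, and that for the chloro member, 17.0 kcal/mol, are about the same. Now put the other two members side by side: the barrier in electronic energy above the separated molecules at ωB97M-V/def2-TZVP//B3LYP-D3(BJ)/def2-SVP in the gas phase for the trifluoromethyl member, 15.5 kcal/mol, is lower than that for the fluoro member, 18.0 kcal/mol. Across the four members, the calculation gives a range of 2.5 kcal/mol between the lowest and the highest value of the barrier in electronic energy above the separated molecules at ωB97M-V/def2-TZVP//B3LYP-D3(BJ)/def2-SVP in the gas phase in the series.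

So what about the step from the two starting molecules to the ring? Go through the members one at a time. You start with a reaction energy for the methyl member of -46.9 kcal/mol in electronic energy between the separate, relaxed molecules of the two sides at ωB97M-V/def2-TZVP//B3LYP-D3(BJ)/def2-SVP in the gas phase. Next to it stands a reaction energy for the chloro member of -48.2 kcal/mol in electronic energy between the separate, relaxed molecules of the two sides at ωB97M-V/def2-TZVP//B3LYP-D3(BJ)/def2-SVP in the gas phase. Then you meet a reaction energy for the trifluoromethyl member of -50.1 kcal/mol in electronic energy between the separate, relaxed molecules of the two sides at ωB97M-V/def2-TZVP//B3LYP-D3(BJ)/def2-SVP in the gas phase. The list closes with a reaction energy for the fluoro member of -47.2 kcal/mol in electronic energy between the separate, relaxed molecules of the two sides at ωB97M-V/def2-TZVP//B3LYP-D3(BJ)/def2-SVP in the gas phase.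

Now go to the saddle point itself, where you need one convention: bond orders are Wiberg bond orders in the IAO basis and charges are IAO charges, at B3LYP-D3(BJ)/def2-SVP. Where on the path does that point lie? The transition state is early in all four members. How far have the new bonds come there? The two forming bonds have made 34% of their change in bond order on average at the transition state of the methyl member, and the two forming bonds have made 34% of their change in bond order on average at the transition state of the chloro member. For the other two, the two forming bonds have made 33% of their change in bond order on average at the transition state of the trifluoromethyl member, and the two forming bonds have made 34% of their change in bond order on average at the transition state of the fluoro member.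

Which of the two new bonds has come further? Ask it of each member in turn. C8-C4 is further along than C2-C3 at the transition state of the methyl member, and at the transition state of the chloro member, C8-C4 is further along than C2-C3. Then C8-C4 is further along than C2-C3 at the transition state of the trifluoromethyl member, and at the transition state of the fluoro member, C8-C4 is further along than C2-C3.

How evenly do the two bonds change? The calculation finds a synchronicity of 0.73 at the transition state of the methyl member and a synchronicity of 0.74 at the transition state of the chloro member. Beside these stand a synchronicity of 0.76 at the transition state of the trifluoromethyl member and a synchronicity of 0.74 at the transition state of the fluoro member.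

One more quantity remains for you to read. C8 is bonded to C1, the carbon that bears the varied group, and C8 is also an end of a forming bond. What charge does it carry? The optimised structures have C8 with a charge of -0.26 e at the transition state of the methyl member and C8 with a charge of -0.26 e at the transition state of the chloro member. Alongside them you find C8 with a charge of -0.24 e at the transition state of the trifluoromethyl member and C8 with a charge of -0.30 e at the transition state of the fluoro member.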